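Start with the groups on the reacting atoms in `c1ccc([N-:3][N+:6]#[CH:9])cc1.FC(F)(F)C[C:2]#[CH:8]>>FC(F)(F)C[c:2]1[cH:9][n:6][n:3](-c2ccccc2)[cH:8]1`. The step drawn here, read from left to right, is a 1,3-dipolar cycloaddition of a nitrile imine to an alkyne. In the nitrile imine `c1ccc([N-:3][N+:6]#[CH:9])cc1`, N3 carries the phenyl group and a formal negative charge. N3 is joined to N6, which carries a formal positive charge, and N6 is triple-bonded to C9, a carbon whose only substituent is one hydrogen. In the alkyne `FC(F)(F)C[C:2]#[CH:8]`, the triple bond runs between C2 and C8. C8 is the terminal carbon and bears one hydrogen. C2 bears a methylene group, and that methylene carbon carries the trifluoromethyl group. The reacting ends of the nitrile imine are N3 and C9; those of the alkyne are C2 and C8. Two bonds form: C9-C2 joins the carbon end of the nitrile imine to the alkyne carbon that bears the methylene group, and N3-C8 joins the nitrogen that bears the phenyl group to the terminal alkyne carbon. The product `FC(F)(F)C[c:2]1[cH:9][n:6][n:3](-c2ccccc2)[cH:8]1` has a new five-membered ring of three carbons and two nitrogens. In that ring N3 bears the phenyl group, C2 the methylene group, and C8 and C9 one hydrogen each, while N6 bears no substituent. The formal charges on N3 and N6 are absent from the drawn product, and the two triple bonds C9-N6 and C2-C8 of the reactants are now ring bonds. On geometries from B3LYP-D3(BJ)/def2-SVP throughout: electronic energies in the gas phase, with barriers from the separated molecules. This step's barrier is 10.6 kcal/mol at M06-2X/def2-TZVP and 8.8 kcal/mol at ωB97M-V/def2-TZVP: it moves by -1.8 kcal/mol. The 112 steps of its class computed alike show -1.5 kcal/mol in the median for that change, eight of ten between -2.1 kcal/mol and -1.1 kcal/mol: this step lies inside that span. The barrier at ωB97M-V/def2-TZVP of a next step computed alike is estimated by its barrier at M06-2X/def2-TZVP with the class's median added, give or take 0.6 kcal/mol: of the steps counted, eight of ten or more bear that out. This step's own barriers, 10.6 kcal/mol at M06-2X/def2-TZVP and 8.8 kcal/mol at ωB97M-V/def2-TZVP, differ by 1.8 kcal/mol; adding the median gives 9.1 kcal/mol and leaves 0.3 kcal/mol: within the allowance. This step does not belong to the 112 steps counted.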